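Which groups sit on the reacting atoms of `C/[C:9]([N:5]=[C:6]=O)=[CH:7]\N>>C[C:9]1=[N:5][C:6](=O)[CH:7]1N`? C9 bears a methyl group and the nitrogen N5 of an isocyanate group, and C7, at the other end of the carbon-carbon double bond, bears an amino group and one hydrogen.

In this step a carbon-carbon bond forms, a carbon-nitrogen single bond becomes a double bond, a carbon-carbon double bond becomes a single bond and a carbon-nitrogen double bond becomes a single bond; the steps of its class, steps that start from one molecule, taken from a public data set and computed anew, all share this pattern of bonds between the same elements. Of a structure only the changing bonds, and which of them have an atom in common, decide on membership; 10 non-hydrogen atoms is the largest member's size.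

What lies between the two ends of the new bond? The reactant is an open chain in which C7 is joined to C9, C9 to N5 and N5 to C6, and C6 carries a double bond to oxygen and no hydrogen. C6 and C7 have no bond between them as drawn.

Which bonds change, and between which atoms? C7-C6 forms, joining the amino-bearing carbon to the carbon of the isocyanate group. C9-C7 drops to a single bond, C9-N5 rises to a double bond and N5-C6 drops to a single bond.

What is new in the product `C[C:9]1=[N:5][C:6](=O)[CH:7]1N`? It holds a four-membered ring of C9, N5, C6 and C7. In that ring C9 bears the methyl group, C6 a carbonyl oxygen, and C7 the amino group and its hydrogen.

Electronic energies in the gas phase, barriers from the minimum at the reactant end of the path; both levels on geometries from B3LYP-D3(BJ)/def2-SVP.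

The barrier of this step: 39.1 kcal/mol at M06-2X/def2-TZVP; 35.4 kcal/mol at ωB97M-V/def2-TZVP; the move, -3.7 kcal/mol. Its class, 289 steps computed alike, has a median of -2.1 kcal/mol for that change, with eight of ten from -2.8 kcal/mol to -1.5 kcal/mol: this step lies under the lower end of that span. A next step of this class computed alike: its barrier at M06-2X/def2-TZVP plus the class's median, give or take 0.7 kcal/mol, is what to expect at ωB97M-V/def2-TZVP: it held in eight of ten or more of these steps. For this step the sum of 39.1 kcal/mol and the median is 37.0 kcal/mol; the barrier at ωB97M-V/def2-TZVP is 35.4 kcal/mol, 1.6 kcal/mol away, outside the allowance; without the median the distance is 3.7 kcal/mol. This step is one of the 289 steps counted.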